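Right, start with the bonds, and keep the drawing in front of you: `COC(=O)[C:2](C(C)=O)=[N+:4]=[N-:1].c1coc([C:7]#[CH:6])c1>>COC(=O)[C@:2]1(C(C)=O)[N:4]=[N:1][CH:6]=[C:7]1c1ccco1`. Two bonds form, C2-C7 and N1-C6. No pair of atoms comes apart as drawn, though C2-N4 drops to a single bond and C7-C6 goes from triple to double. What does C2 carry? The ester group, the acetyl group and the diazo unit, through N4. And the alkyne? C7 bears the furan ring, and C6 bears a hydrogen. C2, N4, N1, C6 and C7 make up the new ring of five atoms.

As drawn, from left to right, this step is a 1,3-dipolar cycloaddition of a diazo compound to an alkyne.

Now the questions for today. How high is the climb to the saddle point? When somebody quotes "the barrier", which number do they mean? And where does the count start?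

We need common ground for a first number. Fix this: the setting, unless another is named: electronic energy, ωB97M-V/def2-TZVP//B3LYP-D3(BJ)/def2-SVP, the gas phase, with a barrier measured from the separated molecules. In that setting the saddle point stands at a barrier of 26.1 kcal/mol above the separated molecules, in electronic energy at ωB97M-V/def2-TZVP//B3LYP-D3(BJ)/def2-SVP in the gas phase.

Now go from one kind of energy to the next. Zero-point energy is the vibrational energy that a molecule keeps even in its lowest quantum state. Include it and you arrive at a barrier of 26.5 kcal/mol above the separated molecules, in electronic energy with zero-point energy at ωB97M-V/def2-TZVP//B3LYP-D3(BJ)/def2-SVP in the gas phase. What about enthalpy? There the calculation has a barrier of 26.2 kcal/mol above the separated molecules, in enthalpy at ωB97M-V/def2-TZVP//B3LYP-D3(BJ)/def2-SVP in the gas phase.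

And free energy? Here you meet a barrier of 39.4 kcal/mol above the separated molecules, in free energy (harmonic, 1 atm) at ωB97M-V/def2-TZVP//B3LYP-D3(BJ)/def2-SVP in the gas phase. You can also view this step as a shift: at B3LYP-D3(BJ)/def2-SVP in the gas phase, free energy (harmonic, 1 atm) in place of electronic energy raises the barrier, counted from the separated molecules, by 13.3 kcal/mol. Change the treatment of the low modes and you reach a barrier of 40.6 kcal/mol above the separated molecules, in free energy (low modes after Grimme, 1 atm) at ωB97M-V/def2-TZVP//B3LYP-D3(BJ)/def2-SVP in the gas phase. Change the standard state too and you land on a barrier of 38.7 kcal/mol above the separated molecules, in free energy (low modes after Grimme, 1 M) at ωB97M-V/def2-TZVP//B3LYP-D3(BJ)/def2-SVP in the gas phase. Keep that standard state, return to the harmonic treatment, and you find a barrier of 37.5 kcal/mol above the separated molecules, in free energy (harmonic, 1 M) at ωB97M-V/def2-TZVP//B3LYP-D3(BJ)/def2-SVP in the gas phase.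

You now hold several barriers for one saddle point, all counted from the separated molecules. Is that the only place to begin? The two partners can also sit together as a complex, and that complex is a second zero. Start there and the saddle point stands at a barrier of 28.9 kcal/mol above the complex of the two partners, in electronic energy at ωB97M-V/def2-TZVP//B3LYP-D3(BJ)/def2-SVP in the gas phase. In free energy the same start yields a barrier of 29.9 kcal/mol above the complex of the two partners, in free energy (low modes after Grimme, 1 M) at ωB97M-V/def2-TZVP//B3LYP-D3(BJ)/def2-SVP in the gas phase.

How far apart do the two zeros lie? Counted from the complex of the two partners the barrier in electronic energy at B3LYP-D3(BJ)/def2-SVP in the gas phase is 5.7 kcal/mol higher than counted from the separated molecules. Keep basis-set superposition in mind: with a double-zeta basis, partners that sit close use each other's basis functions, so the complex and the saddle point both come out a few kcal/mol too low relative to the separated molecules.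

Where does the step lead? The path has a reaction energy of -36.5 kcal/mol between the minima at the two ends of the path, in electronic energy at B3LYP-D3(BJ)/def2-SVP in the gas phase. The step shows a reaction energy of -38.6 kcal/mol between the minima at the two ends of the path, in electronic energy at ωB97M-V/def2-TZVP//B3LYP-D3(BJ)/def2-SVP in the gas phase.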